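How do `C[C:9]([CH:1]=[CH2:2])=[CH2:8]` and `Brc1ccc(C[CH:3]=[O:6])cc1` join into a ring, and what separates the routes open to them?

Let us start with the bonds that have to change. Two new bonds have to form, one at C3 and one at O6, and the partners on offer are the two methylene ends, C2 and C8. C3-O6 drops to a single bond. C8-C9 drops to a single bond, C1-C2 drops to a single bond, and C9-C1 rises to a double bond.

That leaves a choice of pairing. In the meta pairing, drawn as `C[C:9]([CH:1]=[CH2:2])=[CH2:8].Brc1ccc(C[CH:3]=[O:6])cc1>>C[C:9]1=[CH:1][CH2:2][O:6][C@@H:3](Cc2ccc(Br)cc2)[CH2:8]1`, C8-C3 forms and C2-O6 forms. In the para pairing, drawn as `C[C:9]([CH:1]=[CH2:2])=[CH2:8].Brc1ccc(C[CH:3]=[O:6])cc1>>C[C:9]1=[CH:1][CH2:2][C@H:3](Cc2ccc(Br)cc2)[O:6][CH2:8]1`, C2-C3 forms and C8-O6 forms. Now read each product around its ring. In the meta product, O6 stands between C2 and C3, and C8 stands between C3 and C9. In the para product, O6 stands between C3 and C8, and C2 stands between C1 and C3. Both rings hold six atoms, with the methyl group on C9 and the bromobenzyl group on C3. Each pairing also comes in an endo and an exo form. That gives four paths by name: endo meta, exo para, endo para and exo meta.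

Three questions are open. How far have the new bonds come at each transition state? What barrier does each path have? Does the choice of pairing show in the charges or in the reaction energy?

At every transition state the reacting atoms form a ring of six atoms. Bond changes need a yardstick: charges are IAO charges and bond orders are Wiberg bond orders in the IAO basis, at B3LYP-D3(BJ)/def2-SVP. Begin with the meta pairing in its endo form: C8-C3 has made 48% of its change in bond order at the transition state of the endo meta path, and C2-O6 has made 33% of its change in bond order. Next, the para pairing in its exo form: C2-C3 has made 47% of its change in bond order at the transition state of the exo para path, and C8-O6 has made 35% of its change in bond order. The para pairing in its endo form comes next: C2-C3 has made 50% of its change in bond order at the transition state of the endo para path, and C8-O6 has made 34% of its change in bond order. Back to the meta pairing, in its exo form: C8-C3 has made 48% of its change in bond order at the transition state of the exo meta path, and C2-O6 has made 32% of its change in bond order. The transition state is central in all four paths.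

Now for energy. Unless something else is named, an energy here is an electronic energy at ωB97M-V/def2-TZVP on geometries from B3LYP-D3(BJ)/def2-SVP in the gas phase and a barrier is counted from the separated molecules. Each path comes to its barrier, in rising order of the barrier in electronic energy above the separated molecules at ωB97M-V/def2-TZVP//B3LYP-D3(BJ)/def2-SVP in the gas phase: the exo meta path, 23.6 kcal/mol, and the endo para path, 24.0 kcal/mol, and the endo meta path, 24.4 kcal/mol, about the same; the exo para path, 25.8 kcal/mol. Take two of the paths: the barrier in electronic energy above the separated molecules at ωB97M-V/def2-TZVP//B3LYP-D3(BJ)/def2-SVP in the gas phase of the exo meta path and that of the endo para path lie 0.4 kcal/mol apart, which counts as about the same. On that pair, the exo meta path and the endo para path lie too close to name a winner. The endo meta path comes in as well: the barrier in electronic energy above the separated molecules at ωB97M-V/def2-TZVP//B3LYP-D3(BJ)/def2-SVP in the gas phase of the endo meta path and that of the exo meta path lie 0.8 kcal/mol apart, which counts as about the same. For the para pairing in its exo form, the barrier in electronic energy above the separated molecules at ωB97M-V/def2-TZVP//B3LYP-D3(BJ)/def2-SVP in the gas phase of the exo meta path lies 2.2 kcal/mol below that of the exo para path. The four paths span a range of 2.2 kcal/mol between the lowest and the highest value of the barrier in electronic energy above the separated molecules at ωB97M-V/def2-TZVP//B3LYP-D3(BJ)/def2-SVP in the gas phase in the series.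

Which new bond has come further at the transition state? At the transition state of the endo para path, C8-O6 is less advanced than C2-C3. In the meta pairing, at the transition state of the exo meta path, C8-C3 is further along than C2-O6.

What about the charges on the reacting atoms? Keep to those two paths. In the para pairing, C2 is the atom bonding to C3, and the charges are -0.29 e on C2 at the transition state of the endo para path, -0.14 e on C8 and 0.17 e on C3. In the meta pairing, C8 is the atom bonding to C3, and the charges are -0.30 e on C8 at the transition state of the exo meta path, -0.13 e on C2 and 0.17 e on C3.

Last, what of the four reaction energies? In rising order of the reaction energy in electronic energy between the separate, relaxed molecules of the two sides at ωB97M-V/def2-TZVP//B3LYP-D3(BJ)/def2-SVP in the gas phase: the endo para path, -29.7 kcal/mol, and the exo meta path, -29.5 kcal/mol, and the endo meta path, -29.4 kcal/mol, and the exo para path, -29.4 kcal/mol, about the same.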